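The paths share one starting structure, `C=C[C@@H](F)CC(=C)Cl`, and the boat E-alkene path is drawn from its mirror image, `C=C[C@H](F)CC(=C)Cl`. The hand drawn is arbitrary, as either enantiomer can take any of the paths. The change is drawn as `F[C@H:6]([CH:3]=[CH2:9])[CH2:5][C:8](Cl)=[CH2:1]>>F/[CH:6]=[CH:3]\[CH2:9][CH2:1][C:8](Cl)=[CH2:5]`. Read the labels. C6 carries the fluorine and is joined to C3 and C5. C3 is double-bonded to C9, and C5 is joined to C8, which carries the chlorine and is double-bonded to C1. C9-C1 forms and C6-C5 breaks. C3-C6 rises to a double bond and C5-C8 rises to a double bond, while C9-C3 drops to a single bond and C8-C1 drops to a single bond. The fluorine stays on C6 and the chlorine stays on C8.

All four paths make and break these same bonds, and a list of bonds leaves them indistinguishable. Two things differ. The double bond between C3 and C6 ends up Z, as in `C=C(Cl)CC/C=C\F`, or E, as in `C=C(Cl)CC/C=C/F`. And at the saddle point, the six atoms of the ring in which the bonds form and break lie roughly as in the boat form of cyclohexane or as in its chair form. That gives four names: the boat Z-alkene, chair Z-alkene, chair E-alkene and boat E-alkene paths.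

What has to be known before anything is said of them? How high does each path go from the common start, what do its bonds look like at the transition state, and does one of these go with the other?

Progress of a bond needs a yardstick: the bond orders are of Wiberg's kind, in the IAO basis, at B3LYP-D3(BJ)/def2-SVP. Do the four transition states differ in overall progress? For the Z-alkene, on average the two forming and breaking bonds stand at 49% of their change in bond order at the transition state of the boat Z-alkene path, and on average the two forming and breaking bonds stand at 50% of their change in bond order at the transition state of the chair Z-alkene path. For the E-alkene, on average the two forming and breaking bonds stand at 49% of their change in bond order at the transition state of the chair E-alkene path, and on average the two forming and breaking bonds stand at 50% of their change in bond order at the transition state of the boat E-alkene path. As for the position on the path, the transition state is central in all four paths.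

An average of two bonds can conceal a split between them, and each bond has to be taken alone. How far has the forming bond C9-C1 come? In rising order of the share of its change in bond order that C9-C1 has made at the transition state: the boat Z-alkene path, 41%, and the boat E-alkene path, 44%, about the same; the chair E-alkene path, 60%, and the chair Z-alkene path, 61%, about the same. And the breaking bond C6-C5? In rising order of the share of its change in bond order that C6-C5 has made at the transition state: the chair E-alkene path, 39%, and the chair Z-alkene path, 40%, about the same; the boat E-alkene path, 56%, and the boat Z-alkene path, 56%, about the same. In the chair paths, which of the two has come further? At the transition state of the chair Z-alkene path, C9-C1 is further along than C6-C5, and at the transition state of the chair E-alkene path, C9-C1 is further along than C6-C5.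

Now to energies, on one convention: the level is ωB97M-V/def2-TZVP//B3LYP-D3(BJ)/def2-SVP in the gas phase, the energies are given in electronic energy and a barrier is counted from the reactant at its lowest located minimum, unless something else is named. Do the end points separate the paths? In rising order of the reaction energy in electronic energy between the reactant and the product, each at its lowest located minimum at ωB97M-V/def2-TZVP//B3LYP-D3(BJ)/def2-SVP in the gas phase: the boat Z-alkene path, 0.0 kcal/mol, and the chair Z-alkene path, 0.0 kcal/mol, and the boat E-alkene path, 0.6 kcal/mol, and the chair E-alkene path, 0.6 kcal/mol, about the same. Those are the end points, and the saddle points remain open. How high does each path go? In rising order of the barrier in electronic energy above the reactant at its lowest located minimum at ωB97M-V/def2-TZVP//B3LYP-D3(BJ)/def2-SVP in the gas phase: the chair E-alkene path, 36.9 kcal/mol; the chair Z-alkene path, 38.7 kcal/mol; the boat Z-alkene path, 45.2 kcal/mol, and the boat E-alkene path, 45.6 kcal/mol, about the same.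

With those four figures standing, the pairs can be set out. Between the two chair paths, the chair E-alkene path is favoured over the chair Z-alkene path, of the paths computed. In figures, the barrier in electronic energy above the reactant at its lowest located minimum at ωB97M-V/def2-TZVP//B3LYP-D3(BJ)/def2-SVP in the gas phase of the chair E-alkene path lies 1.8 kcal/mol below that of the chair Z-alkene path. Beside the boat Z-alkene path, the barrier in electronic energy above the reactant at its lowest located minimum at ωB97M-V/def2-TZVP//B3LYP-D3(BJ)/def2-SVP in the gas phase of the chair E-alkene path lies 8.3 kcal/mol below that of the boat Z-alkene path. On the boat E-alkene side, the barrier in electronic energy above the reactant at its lowest located minimum at ωB97M-V/def2-TZVP//B3LYP-D3(BJ)/def2-SVP in the gas phase of the boat E-alkene path lies 8.7 kcal/mol above that of the chair E-alkene path.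

The same structures carry a second set of barriers, and a sceptic wants them beside the first. That set has a barrier of 38.7 kcal/mol in electronic energy above the reactant at its lowest located minimum at B3LYP-D3(BJ)/def2-SVP in the gas phase on the boat Z-alkene path and a barrier of 34.0 kcal/mol in electronic energy above the reactant at its lowest located minimum at B3LYP-D3(BJ)/def2-SVP in the gas phase on the chair Z-alkene path. It goes on with a barrier of 32.0 kcal/mol in electronic energy above the reactant at its lowest located minimum at B3LYP-D3(BJ)/def2-SVP in the gas phase on the chair E-alkene path and a barrier of 39.3 kcal/mol in electronic energy above the reactant at its lowest located minimum at B3LYP-D3(BJ)/def2-SVP in the gas phase on the boat E-alkene path.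

Does the barrier go along with the share of change in C9-C1 at the transition state? Among the four paths, in every pair that differs in both, the lower barrier in electronic energy above the reactant at its lowest located minimum at ωB97M-V/def2-TZVP//B3LYP-D3(BJ)/def2-SVP in the gas phase goes with the larger share of its change in bond order that C9-C1 has made at the transition state; in one further pair the barrier differs though that share does not.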